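`CC[n:1]1[n:5][c:6](C(C)(C)C)[o:2][c:4]1=O`

The bonds C6-O2 and N1-C4 are the ones to look at in `CC[n:1]1[n:5][c:6](C(C)(C)C)[o:2][c:4]1=O>>CC[N-:1][N+:5]#[C:6]C(C)(C)C.O=[C:4]=[O:2]`.

As drawn, from left to right, this step is a loss of carbon dioxide from a 1,3,4-oxadiazol-2(3H)-one to a nitrile imine.

What joins these atoms in the reactant? They stand in a five-membered ring that runs N1, N5, C6, O2, C4 and back to N1, with a double bond between C6 and N5.

What stands on the reacting atoms? N1 carries an ethyl group, C6 a tert-butyl group, and C4 a carbonyl oxygen outside the ring; N5 has no substituent.

Which bonds are lost and which are made? C6-O2 and N1-C4 both break, and no bond forms between atoms that were apart. The ring opens at these two places into two molecules.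

What do the two fragments look like? C4 ends up bonded to O2 and the carbonyl oxygen alone, and C4-O2 rises to a double bond. The other fragment is an open chain in which C6-N5 rises to a triple bond, N5 carries a formal positive charge and N1 a formal negative charge.

The level is B3LYP-D3(BJ)/def2-SVP throughout, and the kind of energy is electronic; the geometries are those optimised in the gas phase, and a solvent model enters by single-point energies on them; a barrier is counted from the reactant at its lowest located minimum.

This step's barrier is 53.2 kcal/mol in the gas phase and 48.1 kcal/mol in a conductor-like polarizable continuum model of acetonitrile; the shift with the change of medium is -5.1 kcal/mol.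

Looking at all 111 counted steps of this class, the same change of medium shifts the barrier by -4.0 kcal/mol in the median, and by -5.4 kcal/mol to -2.7 kcal/mol in eight of ten; this step is one of the counted; it lies within that span.

Turning to a further step of this class, the estimate of the barrier in the conductor-like model of acetonitrile is the value in the gas phase less 4.0 kcal/mol; that estimate has a margin of 1.4 kcal/mol (so far does the span reach from its median); the margin takes up the spread of the shift: how near a continuum model comes to a real solvent is another matter.

With this step's own numbers the rule reads 53.2 kcal/mol less 4.0 kcal/mol, or 49.2 kcal/mol; computed in the conductor-like model of acetonitrile, the barrier is 48.1 kcal/mol, and that leaves 1.1 kcal/mol, inside the margin; without the 4.0 kcal/mol of the rule the gap is 5.1 kcal/mol.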